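Which number do I quote as "the barrier" of this step, when one saddle point seems to carry several?

Start with the bonds, and read them off the labels in `C[C:2]1(C)[CH:8]=[CH:3][C:1](c2c(F)c(F)c(F)c(F)c2F)=[CH:4][S:6]1>>C[C:2](C)=[CH:8]/[CH:3]=[C:1](/c1c(F)c(F)c(F)c(F)c1F)[CH:4]=[S:6]`. S6-C2 has to break, and nothing new forms between atoms that were apart. Other bonds of the ring change their order in the same step: S6-C4 rises to a double bond, C2-C8 rises to a double bond, and C3-C1 rises to a double bond, and C8-C3 drops to a single bond and C1-C4 drops to a single bond. The two methyl groups stay on C2 and the pentafluorophenyl group stays on C1, so the drawn product is an open chain with sulfur at its end, on C4. As drawn, from left to right, this step is a six-electron ring opening of a 2H-thiopyran, in which the bond from sulfur to the saturated ring carbon breaks, to an open-chain thiocarbonyl compound with a cis middle double bond.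

Now to your question, put as three smaller ones. How high does the saddle point stand above the reactant? How far does that figure move from one kind of energy to the next? And where does the path end?

Throughout, energies are given in electronic energy at ωB97M-V/def2-TZVP//B3LYP-D3(BJ)/def2-SVP in the gas phase, unless something else is named, and a barrier is counted from the reactant at its lowest located minimum. For the bare electronic energy, the calculation finds a barrier of 31.7 kcal/mol in electronic energy above the reactant at its lowest located minimum at ωB97M-V/def2-TZVP//B3LYP-D3(BJ)/def2-SVP in the gas phase. Keep that as your starting point, and whenever you quote a barrier, name its kind beside it.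

Zero-point energy is the next term to include, and with it the step has a barrier of 30.2 kcal/mol in electronic energy with zero-point energy above the reactant at its lowest located minimum at ωB97M-V/def2-TZVP//B3LYP-D3(BJ)/def2-SVP in the gas phase. Enthalpy comes after that, and here the step shows a barrier of 30.3 kcal/mol in enthalpy above the reactant at its lowest located minimum at ωB97M-V/def2-TZVP//B3LYP-D3(BJ)/def2-SVP in the gas phase.

The free energy of activation is the free energy of the saddle point minus that of the reactant, the quantity that enters a rate expression. Treating every mode as harmonic, the calculation arrives at a barrier of 29.9 kcal/mol in free energy (harmonic, 1 atm) above the reactant at its lowest located minimum at ωB97M-V/def2-TZVP//B3LYP-D3(BJ)/def2-SVP in the gas phase. Handling the low modes after Grimme yields a barrier of 29.9 kcal/mol in free energy (low modes after Grimme, 1 atm) above the reactant at its lowest located minimum at ωB97M-V/def2-TZVP//B3LYP-D3(BJ)/def2-SVP in the gas phase.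

Moving the standard state is the last choice to look at. The harmonic figure then becomes a barrier of 29.9 kcal/mol in free energy (harmonic, 1 M) above the reactant at its lowest located minimum at ωB97M-V/def2-TZVP//B3LYP-D3(BJ)/def2-SVP in the gas phase. With the low modes after Grimme, the same choice yields a barrier of 29.9 kcal/mol in free energy (low modes after Grimme, 1 M) above the reactant at its lowest located minimum at ωB97M-V/def2-TZVP//B3LYP-D3(BJ)/def2-SVP in the gas phase.

That leaves the third question, where the step leads. The path ends with a 20.0 kcal/mol reaction energy in electronic energy between the minima at the two ends of the path at B3LYP-D3(BJ)/def2-SVP in the gas phase. The same path has a 25.5 kcal/mol reaction energy in electronic energy between the minima at the two ends of the path at ωB97M-V/def2-TZVP//B3LYP-D3(BJ)/def2-SVP in the gas phase.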